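How high is the barrier for this ring? I turn to the drawing: `[CH2:7](Oc1nc(Nc2cc3cccc(Cl)c3cn2)cnc1C#N)[CH:5]1[CH2:6][CH2:4][NH:1][CH2:3][CH2:8]1`. The moving part is the ring C6-C4-N1-C3-C8-C5. No bond forms or breaks: this is a piperidine ring passing out of its chair. N1 carries H1, and C5 carries the arm that starts at C7. That arm runs through an oxygen to an aromatic ring with a nitrile, then through an amine bridge to a chlorinated bicyclic aromatic. OrbMol v2 (a neural network potential) yielded both geometries and energies. I keep my eye on the ring.

The forecaster started from a cyclohexane-like chair that left through a half-chair region, where torsions around part of the ring passed through eclipsing. N1 held only H1, and the forecaster judged its lone pair smaller than a carbon-hydrogen bond, so the ring seemed a little more flexible there. The forecaster then fixed on the starting conformer: C7 stood axial on C5, and the arm suffered gauche contacts with C4 and C3 and with their axial hydrogens. That made the start a raised chair, not the global one. As the ring twisted, the forecaster reasoned, C7 could reach a pseudo-equatorial place and recover most of that strain, which would lower both the barrier and the end energy against the parent ring. The heteroaryl ether seemed to follow passively, far from the ring, with only weak contact near N1 able to shift things a little. The forecaster therefore took a little off the parent barrier and off the parent end energy.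

Now I follow the calculation from the start. In the chair, H1 on N1 is axial and C7 on C5 is axial. A chair with an axial group need not be the lower of the ring's two chairs. From the chair the ring passes to a twist-boat. In the chair the total pucker of the ring is 0.53 Å, at the saddle point 0.54 Å, in the twist-boat 0.75 Å. In the chair the sum of the three bond angles at N1 is about 330°, at the transition state 330°, in the twist-boat about 330°. I take the energies next. Gas-phase electronic energy is meant, counted from the first minimum, unless noted. The ring faces a barrier of 9.6 kcal/mol in electronic energy. The path was followed from a single initial conformer. I also read a barrier of 9.5 kcal/mol in free energy at 298 K, low modes after Grimme. The twist-boat faces a barrier of 5.3 kcal/mol in electronic energy for the way back. The second minimum sits 4.3 kcal/mol above the first in electronic energy. In free energy at 298 K, the end minus the start is 3.7 kcal/mol. The potential mimics ωB97M-V in def2-TZVPD. I check the forecast. The guess of 9.5 kcal/mol for the barrier in electronic energy proved 0.1 kcal/mol too low. The guess for the end minus the start in electronic energy, 4.0 kcal/mol, came out 0.3 kcal/mol too low. Other ways out of this chair, and the other chair, were not computed.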